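The bonds to make and break can be read from the drawn step `C(NC(C)=O)[C@H]1CN(c2cc(c(cc2)-c2ccc(C#N)c([c:4]2)OC[CH:6]=[CH2:5])F)C(=O)O1>>C(#N)c1ccc(-c2c(F)cc(cc2)N2C[C@H](CNC(=O)C)OC2=O)[c:4]2c1OC[CH:6][CH2:5]2`: C5-C4 forms, and no bond breaks. C5-C6 falls to a single bond. The reaction is a six-membered ring closure by an aryl radical on an allyl group. As drawn, the unpaired electron of the reactant stands on C4, a carbon of the benzene ring that bears the cyano group. The two neighbours of C4 in that ring carry the allyl ether oxygen and the fluorinated aryl ring, and the cyano group stands on the carbon beyond the oxygen-bearing one. The allyl group is joined to the oxygen through a methylene group attached to C6, and C5 is its terminal methylene. In the product C5 is bonded to C4, and the unpaired electron stands on C6, inside the new ring. Two questions are open: how far apart do C4 and C5 stand at the saddle point, and what has become of C5-C6 there? The allyl double bond has C5-C6 at 1.32 Å at the path's start. The saddle point shows C5-C4 of length 2.33 Å at the saddle point, with C5-C6 measuring 1.34 Å at the saddle. Set beside these stand C5-C4 measuring 1.51 Å at the end of the path and C5-C6 measuring 1.49 Å at the path's product end. How large is the barrier, and where does the step come out in energy? For the energies, the zero is the reactant-side minimum, in gas-phase electronic energy. Structures and energies rest on a neural network potential, OrbMol v2. The closure of the ring faces a barrier that comes to 6.7 kcal/mol. The calculation assigns this step a -37.4 kcal/mol reaction energy between the minima at either end. A single initial conformer lies behind the barrier. The potential was trained to match ωB97M-V with def2-TZVPD.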